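Study note on one step, so that I can rerun it in my head: `C[CH:2]=[N+:7]=[N-:4].C[Si](C)(C)OC[C:3]#[CH:6]>>C[Si](C)(C)OC[C:3]1=[CH:6][C@@H:2](C)[N:7]=[N:4]1`.

The forecaster thought of the methyl group on C2: it should push electron density onto that carbon and make C2 the nucleophilic end of the diazo unit.

The step drawn here, read from left to right, is a 1,3-dipolar cycloaddition of a diazo compound to an alkyne.

Partner A is `C[CH:2]=[N+:7]=[N-:4]`, which bears C2, N4 and N7, and partner B is `[CH:6]#[C:3]CO[Si](C)(C)C`, which bears C3 and C6.

Reading the drawing: C2-C6 forms, N4-C3 forms, and the product ring holds five atoms, namely C2, C6, C3, N4 and N7. C2 carries the methyl group, C3 carries the silyloxymethyl group, and C6 is the terminal alkyne carbon. C2-N7 drops to a single bond, and the product is drawn with a double bond in C6-C3 and in N7-N4.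

The forecaster reasoned that C2 would be the atom most advanced in bonding at the saddle point. The forecaster judged the terminal carbon C6 to be the more electrophilic end of the alkyne. The silyloxymethyl group on C3 was thought to be mostly inert, and it should slightly disfavour early bonding at C3. From this the forecaster expected C2-C6 to be clearly shorter than N4-C3 at the saddle point.

For the barrier, the forecaster reasoned that neither partner carried a strong activating group. The methyl group should lift the donor orbital of the diazo unit and bring the barrier down, while bending the linear diazo unit and the alkyne should cost energy. It guessed a figure for the barrier above the complex of the two partners. The forecaster expected a strongly exothermic step, so the saddle point should come early with both new bonds still long.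

Now the calculation, geometry first. The located saddle point has a single imaginary frequency of 442i cm-1, and along the path the bonds change in one stage. The reacting atoms form a ring of five atoms there.

The optimised structure has C2-C6 measuring 2.23 Å at the transition state; the forecast of 2.22 Å for C2-C6 proved 0.01 Å too short, which counts as a hit. The other new bond shows N4-C3 measuring 2.40 Å. The forecast of 2.55 Å for N4-C3 proved 0.15 Å too long, which counts as a hit. The product ring has C2-C6 measuring 1.49 Å at the product end of the path and N4-C3 measuring 1.43 Å.

Bond orders next. Bond orders are Wiberg bond orders in the IAO basis and charges are IAO charges, at B3LYP-D3(BJ)/def2-SVP. The saddle point carries a C2-C6 bond order of 0.30 at the transition state and an N4-C3 bond order of 0.21. Inside the partners the same structure has a C2-N7 bond order of 1.31, a C6-C3 bond order of 2.57 and an N7-N4 bond order of 2.29.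

How far has each new bond come? C2-C6 has covered 30% of the way to its product bond order, and N4-C3 has covered 20% of the way to its product bond order. On average the two forming bonds stand at 25% of their change in bond order. The computed structure also has a synchronicity of 0.80 at the transition state. Of the stretching of the two forming bonds in the imaginary mode, C2-C6 makes up 69%. The blind forecast that the transition state would be early holds: this is an early transition state.

Charge moves between the molecules as well: partner A has given up 0.12 e of charge at the transition state, and partner B has taken up 0.12 e of charge at the transition state. The frontier orbitals of the two molecules offer two pairings. The gap from the HOMO of partner A to the LUMO of partner B at B3LYP-D3(BJ)/def2-SVP, 6.2 eV, and the gap from the HOMO of partner B to the LUMO of partner A at B3LYP-D3(BJ)/def2-SVP, 6.1 eV, are about the same.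

Now the energies. Here the level is ωB97M-V/def2-TZVP//B3LYP-D3(BJ)/def2-SVP in the gas phase, energies are told in electronic energy and a barrier is measured from the complex of the two partners, save where something else is named. What does it cost to bend each partner into its saddle-point shape? The electronic distortion energy of partner B at B3LYP-D3(BJ)/def2-SVP in the gas phase, 7.3 kcal/mol, is smaller than that of partner A, 14.6 kcal/mol. The 14.6 kcal/mol of electronic energy to distort partner A, the 7.3 kcal/mol of electronic energy to distort partner B and the electronic interaction energy of -13.3 kcal/mol between them add up to the barrier of 8.6 kcal/mol in electronic energy above the separated molecules at B3LYP-D3(BJ)/def2-SVP in the gas phase.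

The next check is a continuum medium. The barrier, counted from the separated molecules, moves by 0.3 kcal/mol on the way from the gas phase into the SMD (solvation model based on density) continuum model of acetonitrile, at B3LYP-D3(BJ)/def2-SVP, in electronic energy: the two values count as about the same.

For the whole step the calculation has a -57.6 kcal/mol reaction energy at ωB97M-V/def2-TZVP//B3LYP-D3(BJ)/def2-SVP in the gas phase, in electronic energy, between the minima at the two ends of the path.

The climb to the saddle point comes out as a barrier of 15.6 kcal/mol at ωB97M-V/def2-TZVP//B3LYP-D3(BJ)/def2-SVP in the gas phase, in electronic energy, above the complex of the two partners. The blind forecast of 15.0 kcal/mol for the barrier in electronic energy above the complex of the two partners at ωB97M-V/def2-TZVP//B3LYP-D3(BJ)/def2-SVP in the gas phase proved 0.6 kcal/mol too low, which counts as a hit.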